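In `c1coc(/[CH:4]=[CH:5]/[CH:7]=[CH2:2])c1.O=C1C=CC(=O)[CH:9]=[C:6]1Br>>O=C1C=CC(=O)[C@@H:9]2[C@@H:4](c3ccco3)[CH:5]=[CH:7][CH2:2][C@:6]12Br`, the bonds to be made are C2-C6 and C4-C9, and no bond is drawn as breaking outright. As drawn, from left to right, this step is a Diels-Alder reaction. Partner A is `[CH2:2]=[CH:7]/[CH:5]=[CH:4]/c1ccco1`, which bears C2, C4, C5 and C7, and partner B is `O=C1C=CC(=O)[C:6](Br)=[CH:9]1`, which bears C6 and C9. The bonds already there change as well: C7-C5 rises to a double bond, while C2-C7, C5-C4 and C6-C9 each drop to a single bond.

Next, the neighbours. C2 is a methylene end, and C4 carries the furan ring. C6 carries the bromine and C9 a hydrogen, and each of these two sits next to a carbonyl carbon of the ring. The two reacting ends of partner A differ, then, and so do the two reacting ends of partner B. Do C2-C6 and C4-C9 come along at one pace, or does one trail? Is there any stop on the way? Which partner gives up electrons? Those questions need the saddle point.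

The geometry comes first. The optimised saddle point has lengths of 2.04 Å for C2-C6 and 2.52 Å for C4-C9 at the transition state. The end of the path supplies the yardstick, with a C2-C6 distance of 1.52 Å at the product end of the path and a C4-C9 distance of 1.57 Å. How much bonding is there at those saddle-point distances? For that, the charges are IAO charges and the bond orders are of Wiberg's kind, in the IAO basis, at B3LYP-D3(BJ)/def2-SVP. On this count the saddle point shows a C2-C6 bond order of 0.49 at the transition state and a C4-C9 bond order of 0.23. How far has each bond travelled toward its final value? C2-C6 stands at 48% of its change in bond order, and C4-C9 stands at 24% of its change in bond order. Does the question of pace have an answer, then? Along the path C4-C9 lags behind C2-C6, and the path has a single stage. Where between reactants and product does the saddle point lie? On average the two forming bonds stand at 36% of their change in bond order at the transition state, and this is an early transition state.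

And who gives electrons on the way there? Here partner A has given up 0.29 e of charge at the transition state. The frontier orbitals can be put beside that charge: the gap from the HOMO of partner A to the LUMO of partner B at B3LYP-D3(BJ)/def2-SVP, 1.6 eV, is smaller than the gap from the HOMO of partner B to the LUMO of partner A at B3LYP-D3(BJ)/def2-SVP, 6.1 eV.

Only now the height. How high is the barrier, and how much does it hang on the functional? Unless something else is named, barriers are counted from the separated molecules and given in electronic energy, in the gas phase, at ωB97M-V/def2-TZVP//B3LYP-D3(BJ)/def2-SVP. The transition state computed for this step is the exo one. With the saddle point and the minima on both sides kept as optimised at B3LYP-D3(BJ)/def2-SVP, the barrier in electronic energy above the separated molecules in the gas phase comes to 8.4 kcal/mol at B3LYP-D3(BJ)/def2-SVP, 22.0 kcal/mol at B3LYP/6-31G(d), 12.4 kcal/mol at M06-2X/6-31G(d), 10.1 kcal/mol at PBE0-D3(BJ)/def2-TZVP and 16.2 kcal/mol at ωB97M-V/def2-TZVP. What does bending the partners cost, and what does their contact pay back? The 20.7 kcal/mol of electronic energy to distort partner A, the 15.0 kcal/mol of electronic energy to distort partner B and the electronic interaction energy of -27.3 kcal/mol between them add up to the barrier of 8.4 kcal/mol in electronic energy above the separated molecules at B3LYP-D3(BJ)/def2-SVP in the gas phase. Where does the step end? The calculation arrives at a reaction energy that comes to -41.2 kcal/mol between the separate, relaxed molecules of the two sides, in electronic energy at ωB97M-V/def2-TZVP//B3LYP-D3(BJ)/def2-SVP in the gas phase.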